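The bonds to account for in `C/[C:6](=[CH:3]/[CH:4]=[N:9]/c1ccoc1)[O:2][SiH:7](C)C>>C[C:6](/[CH:3]=[CH:4]\[N:9](c1ccoc1)[SiH:7](C)C)=[O:2]` are N9-Si7, which forms, and O2-Si7, which breaks. As drawn, from left to right, this step is a 1,5-shift of a silyl group from oxygen to nitrogen. The reactant is an open chain of O2, C6, C3, C4 and N9, with the silyl group on the oxygen end. C6 carries a methyl group besides O2 and is double-bonded to C3, which gives the enol ether part of the molecule. C4 is double-bonded to N9, which gives the imine part, and C3 and C4 each bear one hydrogen. N9 carries a furan ring, joined through a ring carbon that has no bond to the ring oxygen. Si7 bears one hydrogen and two methyl groups. Along the chain, C6-O2 rises to a double bond, C3-C6 drops to a single bond, C4-C3 rises to a double bond and N9-C4 drops to a single bond. The product is a methyl ketone at C6, with C6 and N9 on the same side of the new double bond between C3 and C4, and N9 now bears Si7 beside the furan ring and C4. Barriers from the reactant at its lowest located minimum, in electronic energy, in the gas phase, on geometries optimised at B3LYP-D3(BJ)/def2-SVP. At B3LYP-D3(BJ)/def2-SVP this step's barrier is 5.1 kcal/mol, at B3LYP-D3(BJ)/def2-TZVP 6.2 kcal/mol: a move by +1.1 kcal/mol. That move has a median of +1.1 kcal/mol in its class (64 steps computed alike) and runs from +0.7 kcal/mol to +3.0 kcal/mol in eight of ten: this step lies inside that span. The class's median move, +1.1 kcal/mol, is smaller than the allowance, so it is the allowance that counts; the barrier at B3LYP-D3(BJ)/def2-TZVP of a next step computed alike is estimated by its barrier at B3LYP-D3(BJ)/def2-SVP with the class's median added, give or take 1.9 kcal/mol: the sum lay that near in eight of ten or more of the steps counted. On this step itself the barrier at B3LYP-D3(BJ)/def2-SVP lies 1.1 kcal/mol from the one at B3LYP-D3(BJ)/def2-TZVP; the median added brings it to 6.2 kcal/mol, 0.0 kcal/mol away: within the allowance. This step is one of the 64 steps counted.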